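`CC(C)[CH2:5][C:4][O:7]C`

Let us start with the two carbons in the middle of the board. C4 carries a methoxy group through O7, and its only other neighbour is C5. O7 in turn bears a methyl group. C5 carries an isopropyl group and two hydrogens, and we label one of those hydrogens H5. That gives C4 two neighbours as drawn and C5 four.

Here is the step we are going to walk through: `CC(C)[CH2:5][C:4][O:7]C>>CC(C)/[CH:5]=[CH:4]/[O:7]C`

Let us read across the arrow slowly. H5 starts on C5 and is drawn on C4 on the right, so H5-C5 breaks and H5-C4 forms. That is the whole movement of atoms in the drawing. The skeleton reads the same on both sides, with O7 on C4 and the isopropyl group on C5. On the right-hand side, C4 has three neighbours: O7, the former H5 and C5. C5 also has three: C4, the isopropyl group and the hydrogen that stays behind. In the drawing, C5-C4 rises to a double bond.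

The step drawn here, read from left to right, is a 1,2-shift of hydrogen in a singlet carbene. The path runs in one stage.

We need our terms on the board now, and then we can walk along the path. Unless something else is named, an energy here is an electronic energy at B3LYP-D3(BJ)/def2-SVP in the gas phase, and a barrier is counted from the minimum at the reactant end of the path. Bond orders are Wiberg bond orders in the IAO basis.

Take H5 and its two carbons, C4 and C5: 2% into the stretch of the path in which the bonds change, the electronic energy at B3LYP-D3(BJ)/def2-SVP in the gas phase stands at 4.9 kcal/mol above the minimum at the reactant end of the path; H5-C4 is 1.85 Å long (bond order 0.07), H5-C5 is 1.13 Å long (0.86).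

Now let us mark the saddle point on our sketch. Where does the transition state lie?

The transition state lies at 56% of the stretch of the path in which the bonds change.

And how far have the bond changes come at that point?

Judged by how far the bond changes have come at the transition state, 51% on average (under 40% early, over 60% late), the transition state is central; the per cent of the stretch says where it lies on the way, which is another measure.

How high is the climb to it?

The calculation finds a barrier in electronic energy above the minimum at the reactant end of the path at B3LYP-D3(BJ)/def2-SVP in the gas phase that comes to 20.7 kcal/mol. Right beside it stands a barrier in electronic energy above the minimum at the reactant end of the path at ωB97M-V/def2-TZVP//B3LYP-D3(BJ)/def2-SVP in the gas phase that comes to 21.5 kcal/mol.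

We stay at the transition state and look once more at H5 between C4 and C5: 56% into the stretch of the path in which the bonds change, the electronic energy at B3LYP-D3(BJ)/def2-SVP in the gas phase stands at 20.7 kcal/mol above the minimum at the reactant end of the path; H5-C4 is 1.31 Å long (bond order 0.47), H5-C5 is 1.34 Å long (0.44).

At 56% of that stretch the path is not yet at its end: the energy there lies 71.0 kcal/mol above the minimum at the product end of the path. The step as a whole comes out with a reaction energy of -50.3 kcal/mol in electronic energy between the minima at the two ends of the path at B3LYP-D3(BJ)/def2-SVP in the gas phase.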